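What sits on the reacting atoms? The drawing tells: `CS(=O)(=O)[N:6]=[N+:9]=[N-:7].CS[C:3]#[CH:8]>>CS[c:3]1[n:6](S(C)(=O)=O)[n:9][n:7][cH:8]1`. N6 is the azide nitrogen that carries the methylsulfonyl group, N7 is the other end of the azide, and N9 stands between them. On the alkyne, C3 carries the methylthio group through its sulfur, and C8 carries a hydrogen. N6 must bond to C3 and N7 to C8, so two bonds form. The product is a five-membered ring of three nitrogens and two carbons, with the methylsulfonyl group on N6, the methylthio group on C3 and a hydrogen on C8.

As drawn, from left to right, this step is a 1,3-dipolar cycloaddition of an azide to an alkyne.

Before any barrier can be weighed, the origin of its geometry has to be known. The saddle point and the minima on both sides were optimised at B3LYP-D3(BJ)/def2-SVP, and each other level here is a single point on those geometries. So what has to be established? How high is the barrier at each level, what is the reaction energy at each, and how far does each barrier stand from that of the geometry's own level?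

The setting, unless another is named: electronic energy, B3LYP-D3(BJ)/def2-SVP, the gas phase, with a barrier measured from the separated molecules. The figure to pin down at the start is a barrier of 9.0 kcal/mol at B3LYP-D3(BJ)/def2-SVP in the gas phase, in electronic energy, above the separated molecules. What comes of a change of basis set alone? Two levels answer that. One of them yields a barrier of 7.4 kcal/mol at B3LYP-D3(BJ)/6-31G(d)//B3LYP-D3(BJ)/def2-SVP in the gas phase, in electronic energy, above the separated molecules. The other brings a barrier of 13.1 kcal/mol at B3LYP-D3(BJ)/def2-TZVP//B3LYP-D3(BJ)/def2-SVP in the gas phase, in electronic energy, above the separated molecules. And with another functional on the original basis set? There the calculation arrives at a barrier of 15.2 kcal/mol at ωB97X-D/def2-SVP//B3LYP-D3(BJ)/def2-SVP in the gas phase, in electronic energy, above the separated molecules.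

The other end of the step needs the same scrutiny: what is the energy of the whole reaction at these levels? The figure to start from is a reaction energy of -66.6 kcal/mol at B3LYP-D3(BJ)/def2-SVP in the gas phase, in electronic energy, between the separate, relaxed molecules of the two sides. The first change of basis set yields a reaction energy of -67.4 kcal/mol at B3LYP-D3(BJ)/6-31G(d)//B3LYP-D3(BJ)/def2-SVP in the gas phase, in electronic energy, between the separate, relaxed molecules of the two sides. The second brings a reaction energy of -56.4 kcal/mol at B3LYP-D3(BJ)/def2-TZVP//B3LYP-D3(BJ)/def2-SVP in the gas phase, in electronic energy, between the separate, relaxed molecules of the two sides. The change of functional comes to a reaction energy of -71.5 kcal/mol at ωB97X-D/def2-SVP//B3LYP-D3(BJ)/def2-SVP in the gas phase, in electronic energy, between the separate, relaxed molecules of the two sides.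

Back to the barrier: how big is each shift, taken one level at a time? Going from B3LYP-D3(BJ)/def2-SVP to B3LYP-D3(BJ)/6-31G(d)//B3LYP-D3(BJ)/def2-SVP, in electronic energy in the gas phase, lowers the barrier, counted from the separated molecules, by 1.6 kcal/mol. For the second basis set, going from B3LYP-D3(BJ)/def2-SVP to B3LYP-D3(BJ)/def2-TZVP//B3LYP-D3(BJ)/def2-SVP, in electronic energy in the gas phase, raises the barrier, counted from the separated molecules, by 4.1 kcal/mol. Last comes the change of functional: going from B3LYP-D3(BJ)/def2-SVP to ωB97X-D/def2-SVP//B3LYP-D3(BJ)/def2-SVP, in electronic energy in the gas phase, raises the barrier, counted from the separated molecules, by 6.2 kcal/mol.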